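The question is how high the barrier of this step lies and what its transition state looks like: `Clc1ccc([C:7]([CH:6]=[C:4]=[O:2])=[O:5])cc1.FC(F)(F)[CH:10]=[O:1]>>FC(F)(F)[C@@H:10]1[O:5][C:7](c2ccc(Cl)cc2)=[CH:6][C:4](=[O:2])[O:1]1`.

The forecaster reasoned that the central ketene carbon C4 should be strongly electrophilic because the adjacent aryl ketone would pull electron density away. As drawn, from left to right, this step is a [4+2] cycloaddition of an alpha-oxoketene with a carbonyl compound to a 1,3-dioxin-4-one. Partner A is `[O:2]=[C:4]=[CH:6][C:7](=[O:5])c1ccc(Cl)cc1`, which bears O2, C4, O5, C6 and C7, and partner B is `[O:1]=[CH:10]C(F)(F)F`, which bears O1 and C10.

The structures can be read as follows. Partner A carries a chlorophenyl ring on the ketone carbon C7. C7 is double-bonded to O5 and singly bonded to C6. C6 is double-bonded to C4, and C4 is double-bonded to O2. Partner B carries a trifluoromethyl group on C10, and C10 is double-bonded to O1. Two bonds form, O5-C10 and C4-O1. As drawn, the product contains a six-membered ring with two ring oxygens. In that drawing C10-O1, O5-C7 and C6-C4 each drop to a single bond, and C7-C6 rises to a double bond. C4 keeps O2 as a carbonyl group.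

The forecaster reasoned that the lone pairs of O1 could attack C4 despite some deactivation by the trifluoromethyl group. It reasoned that the same group should make C10 very electrophilic, so O5 would close readily onto C10 once contact was made. The forecaster expected C4-O1 to be well advanced at the transition state, with O5-C10 lagging behind it. The forecaster reasoned that O1 could approach in the nodal plane of the ketene with no orbital twisting needed. That approach should keep the barrier low, counted from a complex stabilised by dipole contacts between the two carbonyl groups. The forecaster concluded that the transition state would be central because C4-O1 would be substantially formed while O5-C10 would still be long.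

The calculation takes up these questions in turn, beginning with the geometry. The path has a single stage. The optimised transition state shows O5-C10 measuring 2.02 Å at the transition state. The forecast of 2.30 Å for O5-C10 was 0.28 Å too long. The other forming contact appears in the same structure as C4-O1 measuring 2.15 Å. The forecast of 1.95 Å for C4-O1 was 0.20 Å too short. The new ring provides the yardstick, with O5-C10 measuring 1.41 Å at the product end of the path and C4-O1 measuring 1.39 Å.

How far have the bonds come at that point? By bond order is meant the Wiberg bond order in the IAO basis, by charge the IAO charge, at B3LYP-D3(BJ)/def2-SVP. The two forming bonds stand at an O5-C10 bond order of 0.26 at the transition state and a C4-O1 bond order of 0.17. Inside the framework of partner A the calculation has a C7-C6 bond order of 1.20, a C6-C4 bond order of 1.46 and an O5-C7 bond order of 1.55. The carbonyl group of partner B comes with a C10-O1 bond order of 1.68, and the ketene end of partner A comes with an O2-C4 bond order of 2.10. O5-C10 has made 24% of its change in bond order, and C4-O1 has made 17% of its change in bond order. The forecast that O5-C10 would lag behind C4-O1 does not hold: O5-C10 is ahead. The two forming bonds have made 21% of their change in bond order on average, with a synchronicity of 0.83 at the transition state. On the position of the transition state along the path, the blind forecast that the transition state would be central does not hold: the transition state is early.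

Which way does charge move by that point? Partner A has given up 0.08 e of charge at the transition state, and partner B has taken up 0.08 e of charge at the transition state. Atom by atom, the computed values include O1 with a charge of -0.35 e at the reactant end of the path and O1 with a charge of -0.42 e at the transition state. The same two points of the path give O5 with a charge of -0.48 e at the reactant end of the path and O5 with a charge of -0.42 e at the transition state. On the frontier orbitals, the gap from the HOMO of partner B to the LUMO of partner A at B3LYP-D3(BJ)/def2-SVP, 6.2 eV, is larger than the gap from the HOMO of partner A to the LUMO of partner B at B3LYP-D3(BJ)/def2-SVP, 4.9 eV.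

That leaves the energies. Energies are given in enthalpy at ωB97M-V/def2-TZVP//B3LYP-D3(BJ)/def2-SVP in the gas phase, unless something else is named, and a barrier is counted from the complex of the two partners. The step as a whole comes to a reaction energy of -24.5 kcal/mol in enthalpy between the minima at the two ends of the path at ωB97M-V/def2-TZVP//B3LYP-D3(BJ)/def2-SVP in the gas phase. What does it cost to distort the two partners into the geometry of the transition state? The electronic distortion energy of partner A at B3LYP-D3(BJ)/def2-SVP in the gas phase, 10.2 kcal/mol, is larger than that of partner B, 4.1 kcal/mol. Against that cost stands an electronic interaction energy of -17.7 kcal/mol between the two distorted partners at the transition state at B3LYP-D3(BJ)/def2-SVP in the gas phase. The last question is the height of the barrier itself. Keeping the structures of the saddle point and of the minima on both sides as B3LYP-D3(BJ)/def2-SVP gave them, the barrier in enthalpy above the complex of the two partners in the gas phase is 6.4 kcal/mol at B3LYP-D3(BJ)/def2-SVP, 10.5 kcal/mol at M06-2X/6-31G(d), 11.0 kcal/mol at M06-2X/def2-TZVP, 6.0 kcal/mol at PBE0-D3(BJ)/def2-TZVP and 9.6 kcal/mol at ωB97M-V/def2-TZVP. The blind forecast of 14.0 kcal/mol for the barrier in enthalpy above the complex of the two partners at ωB97M-V/def2-TZVP//B3LYP-D3(BJ)/def2-SVP in the gas phase was 4.4 kcal/mol too high.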